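The bonds to make and break can be read off the labels in `FC(F)(F)C(F)(F)[CH:9]=[CH2:3].C[C:10](=[O:6])[O:8][OH:1]>>FC(F)(F)C(F)(F)[C@@H:9]1[CH2:3][O:1]1.C[C:10]([OH:6])=[O:8]`. The step drawn here, read from left to right, is an epoxidation of an alkene by a peracid (the Prilezhaev reaction).

Two molecules stand on the left. The alkene `[CH2:3]=[CH:9]C(F)(F)C(F)(F)F` has its double bond at C3-C9: C3 is a methylene end, and C9 carries one hydrogen and the pentafluoroethyl group, whose carbon next to C9 bears two fluorines and a trifluoromethyl group. The peracid `C[C:10](=[O:6])[O:8][OH:1]` is peracetic acid: C10 carries a methyl group, a double bond to O6 and a single bond to O8, and the chain runs on from O8 through O1 to H1. Two bonds break: O1-O8 and O1-H1. Three bonds form. O1 leaves O8 and passes to the alkene, where C3-O1 forms and C9-O1 forms. H1 leaves O1 and passes to O6, and H1-O6 is the new bond there. One product, `FC(F)(F)C(F)(F)[C@@H:9]1[CH2:3][O:1]1`, is an epoxide, with a three-membered ring. C3-C9 drops to a single bond, and C9 is drawn with one fixed configuration. In the other product, acetic acid `C[C:10](=[O:8])[OH:6]`, C10-O6 drops to a single bond and O8-C10 rises to a double bond.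

The geometries come from B3LYP-D3(BJ)/def2-SVP and stay the same at both levels; the energies are electronic, in the gas phase; each reaction energy is taken between the separate, relaxed molecules of the two sides. At B3LYP-D3(BJ)/def2-SVP this step's reaction energy is -46.2 kcal/mol; at ωB97M-V/def2-TZVP it is -47.4 kcal/mol: a shift of -1.2 kcal/mol. In this class, with 503 steps counted, the median shift is -2.0 kcal/mol, with eight of ten between -2.8 kcal/mol and -1.4 kcal/mol; among those counted, this step lies over that span. On a further step of the class, the reaction energy at ωB97M-V/def2-TZVP is estimated as the one at B3LYP-D3(BJ)/def2-SVP less 2.0 kcal/mol, allowing 0.8 kcal/mol (how far the span above reaches from its median); it is the shift's spread that the margin measures: how near either level comes to the true value is another matter. Applied to this step, the rule turns -46.2 kcal/mol into -48.2 kcal/mol (less 2.0 kcal/mol), against -47.4 kcal/mol at ωB97M-V/def2-TZVP, a gap of 0.8 kcal/mol, inside the margin; since the margin is the span's longer side, a step beyond the end nearer the median can still lie inside it.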